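Start with the groups at the reacting atoms, straight off the drawing: `C=C[C:9]#[N+:5][O-:3].C/[N:6]=[CH:4]/CC(F)F>>C=C[C:9]1=[N:5][O:3][C@H:4](CC(F)F)[N:6]1C`. The step drawn here, read from left to right, is a 1,3-dipolar cycloaddition of a nitrile oxide to an imine.

In the nitrile oxide `C=C[C:9]#[N+:5][O-:3]`, the carbon end is C9, which carries a vinyl group and a triple bond to N5. N5 bears the formal plus charge. O3, the terminal oxygen, bears the formal minus charge. The imine `C/[N:6]=[CH:4]/CC(F)F` has its double bond between N6 and C4. N6 carries a methyl group. C4 carries one hydrogen and a difluoroethyl chain: a methylene sits directly on C4, and the next carbon holds both fluorines and a hydrogen. The methyl group and the chain are drawn trans across N6-C4.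

Now pair up the ends. C9 goes to N6 and O3 goes to C4. C9-N6 forms as a new carbon-nitrogen single bond, and O3-C4 forms as a new carbon-oxygen single bond. That makes two new bonds, and the drawing breaks none. C9-N5 is drawn as a triple bond on the left of the arrow and as a double bond on the right. N6-C4 drops to a single bond. N5-O3 is drawn as a single bond on both sides. The vinyl group and the difluoroethyl chain are drawn the same on both sides.

The product `C=C[C:9]1=[N:5][O:3][C@H:4](CC(F)F)[N:6]1C` carries no formal charges. What is new in it is the five-membered ring of C9, N5, O3, C4 and N6, with C4 now a stereocentre bearing O3, N6, its hydrogen and the chain.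

The geometries come from B3LYP-D3(BJ)/def2-SVP; the barriers, electronic energies in the gas phase, count from the separated molecules. At B3LYP-D3(BJ)/def2-SVP this step's barrier is 2.7 kcal/mol, at B3LYP-D3(BJ)/def2-TZVP 6.6 kcal/mol: a move by +3.9 kcal/mol. In its class, 66 steps computed alike, the same change comes to +3.1 kcal/mol in the median and to between +2.1 kcal/mol and +4.2 kcal/mol in eight of ten: this step lies inside that span. Add the class's median to a barrier at B3LYP-D3(BJ)/def2-SVP: in eight of ten or more of these steps the sum lay within 1.1 kcal/mol of the barrier at B3LYP-D3(BJ)/def2-TZVP; on a next step of the class allow for as much. On this step itself 2.7 kcal/mol with the median added gives 5.8 kcal/mol, 0.8 kcal/mol from the 6.6 kcal/mol at B3LYP-D3(BJ)/def2-TZVP: within that allowance; taken as it is, the barrier at B3LYP-D3(BJ)/def2-SVP misses that at B3LYP-D3(BJ)/def2-TZVP by 3.9 kcal/mol; this step is one of the 66 steps counted.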